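`ClC(Cl)(Cl)[C:3]([O:5][C@@H:8](C1CCC1)[CH:7]=[CH2:1])=[NH:4]`

You have two bonds to watch today, N4-C1 and O5-C8, and here is the step that holds them: `ClC(Cl)(Cl)[C:3]([O:5][C@@H:8](C1CCC1)[CH:7]=[CH2:1])=[NH:4]>>ClC(Cl)(Cl)[C:3](=[O:5])[NH:4][CH2:1]/[CH:7]=[CH:8]/C1CCC1`. As drawn, from left to right, this step is a [3,3]-sigmatropic rearrangement of an allylic imidate to an amide (the Overman type).

What stands on the left? An allylic imidate. C3 carries a trichloromethyl group, a double bond to N4 and a single bond to O5, and N4 bears one hydrogen. O5 links C3 to C8, a stereocentre with one hydrogen, a cyclobutyl ring of four carbons and a vinyl group made of C7 and C1, with C1 as its methylene end.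

And on the right? An amide, with C3 as its carbonyl carbon and O5 as its carbonyl oxygen. What is new on the product side? N4-C1 is the new bond, joining the nitrogen to the methylene end of the former vinyl group. What is gone? O5-C8 is lost, and C3 is now the one partner of O5. C3-O5 rises to a double bond, and N4-C3 drops to a single bond. At the allyl end, C7-C1 drops to a single bond and C8-C7 rises to a double bond, drawn trans. C1 now stands between N4 and C7, and C8 is an alkene carbon bearing one hydrogen and the cyclobutyl ring.

The two levels differ in how the energy is computed, not in the structures: the geometries are those of B3LYP-D3(BJ)/def2-SVP; reaction energies are differences between the reactant and the product, each at its lowest located minimum; all energies are electronic energies in the gas phase. From B3LYP-D3(BJ)/def2-SVP to ωB97M-V/def2-TZVP this step's reaction energy goes from -19.0 kcal/mol to -16.4 kcal/mol: the reaction energy shifts by +2.6 kcal/mol. Within the class, over 279 counted steps, the shift has its median at +2.6 kcal/mol; +0.6 kcal/mol to +4.7 kcal/mol holds eight of ten; this step is among those counted and lies inside that span. For a further step of this class, the estimate of the reaction energy at ωB97M-V/def2-TZVP is the value at B3LYP-D3(BJ)/def2-SVP plus 2.6 kcal/mol, with a margin of 2.1 kcal/mol (how far that span reaches from its median); what the margin covers is the shift's spread among the counted steps, not the error of either level. Worked on this step, -19.0 kcal/mol plus 2.6 kcal/mol makes -16.4 kcal/mol: the value at ωB97M-V/def2-TZVP, to the tenth.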